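Look first at what is drawn: `Fc1c(F)c(F)c([C:8]([CH:3]=[C:2]=[O:5])=[O:1])c(F)c1F.CO[C:10]#[CH:6]>>CO[c:10]1[o:1][c:8](-c2c(F)c(F)c(F)c(F)c2F)[cH:3][c:2](=[O:5])[cH:6]1`. The pentafluorophenyl group sits on C8, the carbon that also carries O1 and is bonded to C3. C3 is bonded in turn to C2, the ketene carbon that carries O5. In the other partner, C10 carries the methoxy group and C6 carries a hydrogen. Which bonds must form? O1-C10 and C2-C6. The product is a six-membered ring.

Now make the one change: put the dimethoxymethyl group in place of the pentafluorophenyl group, and you have `COC(OC)[C:8](=[O:1])[CH:3]=[C:2]=[O:5]`. Where does that change stand relative to the reacting atoms? The group is on C8, which forms no new bond, and its neighbour O1 does form one.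

What would you expect from the structures alone? The forecaster reasoned that the barrier would depend mainly on how electrophilic C2 was. It argued that the dimethoxymethyl group would withdraw through its two oxygens but could not extend the conjugation. The pentafluorophenyl group should pull far harder, through its five fluorines and through conjugation with the carbonyl. That pull should make C2 more electrophilic and should speed the attack of the alkyne. The forecaster thought the ortho fluorines would damp the conjugation slightly. The forecaster concluded that the pentafluorophenyl member would have the lower barrier, and it guessed a figure for the gap.

Energies are given in electronic energy at ωB97M-V/def2-TZVP//B3LYP-D3(BJ)/def2-SVP in the gas phase, unless something else is named, and a barrier is counted from the separated molecules. The blind forecast that the pentafluorophenyl member would have the lower barrier holds: the barrier in electronic energy above the separated molecules at ωB97M-V/def2-TZVP//B3LYP-D3(BJ)/def2-SVP in the gas phase for the dimethoxymethyl member, 11.1 kcal/mol, is higher than that for the pentafluorophenyl member, 7.7 kcal/mol. As for the size of the gap, the blind forecast of 2.0 kcal/mol for the gap by which the pentafluorophenyl member would lie below the other, both barriers taken in electronic energy above the separated molecules at ωB97M-V/def2-TZVP//B3LYP-D3(BJ)/def2-SVP in the gas phase, came out 1.4 kcal/mol too small, which counts as a hit. With the two members side by side in the calculation, the barrier in electronic energy above the separated molecules at ωB97M-V/def2-TZVP//B3LYP-D3(BJ)/def2-SVP in the gas phase of the dimethoxymethyl member lies 3.4 kcal/mol above that of the pentafluorophenyl member.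

Now open up each transition state. The bond orders are of Wiberg's kind, in the IAO basis and the charges are IAO charges, at B3LYP-D3(BJ)/def2-SVP. The group stands on C8, next to O1. The bond to ask about is O1-C10, set against C2-C6, and you take one member at a time. At the transition state of the pentafluorophenyl member, C2-C6 is further along than O1-C10. At the transition state of the dimethoxymethyl member, C2-C6 is further along than O1-C10. And where on the path do they stand? The transition state is early in both members. Now set the two members against each other: the two members are about the same in the share of its change in bond order that O1-C10 has made, the share of its change in bond order that C2-C6 has made, the charge on O1, the charge on C2, the charge on C10 and the charge on C6, all at the transition state.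

Where does the step end? The reaction energy in electronic energy between the separate, relaxed molecules of the two sides at ωB97M-V/def2-TZVP//B3LYP-D3(BJ)/def2-SVP in the gas phase for the pentafluorophenyl member, -71.3 kcal/mol, is lower than that for the dimethoxymethyl member, -69.0 kcal/mol.

And what do the barriers look like at the level that gave the geometries? The barrier in electronic energy above the separated molecules at B3LYP-D3(BJ)/def2-SVP in the gas phase for the pentafluorophenyl member, 1.2 kcal/mol, is lower than that for the dimethoxymethyl member, 4.9 kcal/mol.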